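`C[C@H:7]1[CH:5]=[C:4](c2ccc(Cl)cc2)[CH2:3][C:2](=O)[O:6]1`

A methyl group and a hydrogen sit on C7, a para-chlorophenyl group sits on C4, and a carbonyl oxygen sits on C2 in the reaction `C[C@H:7]1[CH:5]=[C:4](c2ccc(Cl)cc2)[CH2:3][C:2](=O)[O:6]1>>C/[CH:7]=[CH:5]/[C:4](c1ccc(Cl)cc1)=[CH2:3].O=[C:2]=[O:6]`. The step drawn here, read from left to right, is a retro-hetero-Diels-Alder loss of carbon dioxide from a 3,6-dihydro-2-pyranone to a diene.

What holds these atoms in one molecule? The reactant is a single six-membered ring of five carbons and one oxygen. C7 is a stereocentre as drawn and is bonded to the ring oxygen O6 and to C5. C5 bears one hydrogen and is doubly bonded to C4. C3 is a methylene group between C4 and C2. C2 and O6 make up the ester group of the ring, whose carbonyl oxygen lies outside the ring.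

Which bonds break? Two do, both in the ring: C3-C2 and C7-O6. The link between C2 and O6 stays intact, and these two atoms are the ones that flank it on each side of the broken bonds.

What happens to the remaining ring bonds? C4-C5 drops to a single bond. C3-C4 rises to a double bond. C5-C7 rises to a double bond. O6-C2 rises to a double bond.

What is new in the products? Two molecules now stand where one stood, and the six-membered ring is gone. The carbon chain is an open diene with a terminal methylene at C3, and its methyl group on C7 stands trans to C4 across the new double bond, as drawn. C2 now bears two double bonds to oxygen, in carbon dioxide.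

Gas phase, electronic energies, barriers from the reactant at its lowest located minimum; the geometries come from B3LYP-D3(BJ)/def2-SVP. This step's barrier reads 32.0 kcal/mol at B3LYP-D3(BJ)/def2-SVP and 29.0 kcal/mol at B3LYP-D3(BJ)/def2-TZVP, a move by -3.0 kcal/mol. The 476 steps of its class computed alike show -2.9 kcal/mol in the median for that change, eight of ten between -3.5 kcal/mol and -2.3 kcal/mol: this step lies inside that span. For a next step of this class computed alike: add the class's median to the barrier at B3LYP-D3(BJ)/def2-SVP and allow for 0.6 kcal/mol: so near the sum came to the barrier at B3LYP-D3(BJ)/def2-TZVP in eight of ten or more of these steps. For this step the sum is 29.1 kcal/mol and the barrier at B3LYP-D3(BJ)/def2-TZVP 29.0 kcal/mol: 0.1 kcal/mol apart, within the allowance. With the geometries unchanged, a better level, ωB97M-V/def2-TZVP, gives this step a barrier of 37.7 kcal/mol.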